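`[CH3:3][OH:4].FC(F)C[CH:8]=[O:9]>>[CH2:3]=[O:4].FC(F)C[CH2:8][OH:9]`

`[CH3:3][OH:4].FC[CH:8]=[O:9]>>[CH2:3]=[O:4].FC[CH2:8][OH:9]`

Taken from left to right as drawn, the one reaction is an uncatalysed transfer of two hydrogens from an alcohol to a carbonyl group and so is the other.

The difluoromethyl member and the fluoro member have the same alcohol on the left-hand side, in which C3 carries H3 and O4 carries H4. Beside it stands an aldehyde with its carbonyl group at C8 and O9. The right-hand side of each member holds formaldehyde, made up of C3 and O4, and a primary alcohol, with the former H3 on C8 and the former H4 on O9. The H3-C8 and H4-O9 bonds are new on the right-hand side, and the H3-C3 and O4-H4 bonds are gone. C3-O4 rises to a double bond, and C8-O9 drops to a single bond. The one changed group is the substituent on the methylene carbon bonded to C8: a fluorine atom in the fluoro member, a difluoromethyl group in the difluoromethyl member. On both sides of each reaction, that group stands two bonds from C8.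

Gas phase and electronic energy are common to the four reaction energies; lower means more negative or less positive, and a lower member is named only where the two differ by more than 1.0 kcal/mol; either member's reaction energy is a difference between the separate, relaxed molecules of the two sides: right-hand side less left-hand side; the same structures, those optimised at B3LYP-D3(BJ)/def2-SVP, are used at both levels.

The difluoromethyl member has a reaction energy of 2.8 kcal/mol at M06-2X/def2-TZVP, the fluoro member one of 0.5 kcal/mol; the difference comes to 2.3 kcal/mol, and the lower value belongs to the fluoro member.

At ωB97M-V/def2-TZVP, 2.8 kcal/mol is computed as the reaction energy of the difluoromethyl member, 0.6 kcal/mol as that of the fluoro member; the difference comes to 2.2 kcal/mol, and the lower value belongs to the fluoro member.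

Subtracting the difluoromethyl member's reaction energy from the fluoro member's gives the energy of a formal exchange: the fluoro member's reaction forwards, the difluoromethyl member's backwards.

Between M06-2X/def2-TZVP and ωB97M-V/def2-TZVP the shifts in reaction energy are 0.0 kcal/mol for the difluoromethyl member, +0.1 kcal/mol for the fluoro member; the difference between the two changes by 0.1 kcal/mol, from -2.3 kcal/mol to -2.2 kcal/mol.

For this class the count runs over 249 pairs, which draw on 225 reactions: the median shift of a reaction energy is 0.2 kcal/mol in size, the median change of a difference 0.2 kcal/mol; eight in ten differences change by 0.4 kcal/mol or less; 154 pairs can be ranked at M06-2X/def2-TZVP, and at ωB97M-V/def2-TZVP the ranking is unchanged in 150, reversed in none and lost, as too close, in 4; that count includes this pair.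

For a pair of the class that was not counted, take the difference at ωB97M-V/def2-TZVP to be its value at M06-2X/def2-TZVP: within 0.4 kcal/mol of that value eight times out of ten; the ranking is kept in 150 of 154 ranked pairs; in this class one reaction energy alone shifts no more than a difference changes: 0.2 kcal/mol against 0.2 kcal/mol in the median; the 0.4 kcal/mol reflects how the differences scatter, not how accurate either level is.

This pair: a change of 0.1 kcal/mol in the difference, within the 0.4 kcal/mol that covers eight pairs in ten; at M06-2X/def2-TZVP as at ωB97M-V/def2-TZVP, the lower reaction energy belongs to the fluoro member.

How often such an estimate holds was counted on some computed cases of the class; for further cases it may hold less often.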